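Two bonds to make in `Br/[CH:8]=[CH:7]/[CH:5]=[CH:4]/COC[CH:2]=[CH2:3]>>Br[C@@H:8]1[CH2:3][C@@H:2]2COC[C@@H:4]2[CH:5]=[CH:7]1`: C4-C2 and C8-C3. No bond breaks as drawn. C4-C5, C7-C8 and C2-C3 each drop to a single bond, and C5-C7 rises to a double bond. The step drawn here, read from left to right, is an intramolecular Diels-Alder reaction. C4 and C2 are tied together through two methylene groups and an oxygen, so closing C4-C2 makes a five-membered ring holding that oxygen. Closing C8-C3 as well makes a six-membered ring of C8, C3, C2, C4, C5 and C7, with the bromine still on C8.

The saddle point and the minima on both sides were optimised at B3LYP-D3(BJ)/def2-SVP; every other level in these notes is a single point on those geometries. At the saddle point the ring fusion is cis. Two things to pin down for this one step. How high is the barrier at each level? And how far do the barrier and the reaction energy differ from level to level?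

Here the level is B3LYP-D3(BJ)/def2-SVP in the gas phase, energies are told in electronic energy and a barrier is measured from the reactant at its lowest located minimum, save where something else is named. For the geometry's own level, the calculation gives a barrier that comes to 20.7 kcal/mol above the reactant at its lowest located minimum, in electronic energy at B3LYP-D3(BJ)/def2-SVP in the gas phase. The step as a whole carries a reaction energy that comes to -38.1 kcal/mol between the reactant and the product, each at its lowest located minimum, in electronic energy at B3LYP-D3(BJ)/def2-SVP in the gas phase.

Now the other levels, one name at a time. Start with B3LYP/def2-SVP, the geometry's own level with its dispersion suffix gone and the basis set kept. The saddle point now shows a barrier that comes to 28.0 kcal/mol above the reactant at its lowest located minimum, in electronic energy at B3LYP/def2-SVP//B3LYP-D3(BJ)/def2-SVP in the gas phase. For the whole step there is a reaction energy that comes to -31.3 kcal/mol between the reactant and the product, each at its lowest located minimum, in electronic energy at B3LYP/def2-SVP//B3LYP-D3(BJ)/def2-SVP in the gas phase. As for the shift, in electronic energy in the gas phase, the change from B3LYP-D3(BJ)/def2-SVP to B3LYP/def2-SVP//B3LYP-D3(BJ)/def2-SVP raises the barrier, counted from the reactant at its lowest located minimum, by 7.3 kcal/mol.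

Then a different functional name in the same basis set, PBE0-D3(BJ)/def2-SVP. Its single point has a barrier that comes to 18.7 kcal/mol above the reactant at its lowest located minimum, in electronic energy at PBE0-D3(BJ)/def2-SVP//B3LYP-D3(BJ)/def2-SVP in the gas phase. The step as a whole comes with a reaction energy that comes to -47.6 kcal/mol between the reactant and the product, each at its lowest located minimum, in electronic energy at PBE0-D3(BJ)/def2-SVP//B3LYP-D3(BJ)/def2-SVP in the gas phase. Written as a shift, in electronic energy in the gas phase, the change from B3LYP-D3(BJ)/def2-SVP to PBE0-D3(BJ)/def2-SVP//B3LYP-D3(BJ)/def2-SVP lowers the barrier, counted from the reactant at its lowest located minimum, by 2.0 kcal/mol.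

Still in that basis set, the next single point has a barrier that comes to 24.5 kcal/mol above the reactant at its lowest located minimum, in electronic energy at ωB97X-D/def2-SVP//B3LYP-D3(BJ)/def2-SVP in the gas phase. Across the whole step it has a reaction energy that comes to -45.1 kcal/mol between the reactant and the product, each at its lowest located minimum, in electronic energy at ωB97X-D/def2-SVP//B3LYP-D3(BJ)/def2-SVP in the gas phase. Its shift: in electronic energy in the gas phase, the change from B3LYP-D3(BJ)/def2-SVP to ωB97X-D/def2-SVP//B3LYP-D3(BJ)/def2-SVP raises the barrier, counted from the reactant at its lowest located minimum, by 3.8 kcal/mol.

Last comes the one level here with another basis set, and on the same saddle point the calculation has a barrier that comes to 25.1 kcal/mol above the reactant at its lowest located minimum, in electronic energy at ωB97M-V/def2-TZVP//B3LYP-D3(BJ)/def2-SVP in the gas phase. The whole step carries a reaction energy that comes to -40.6 kcal/mol between the reactant and the product, each at its lowest located minimum, in electronic energy at ωB97M-V/def2-TZVP//B3LYP-D3(BJ)/def2-SVP in the gas phase. And for the shift on this step, in electronic energy in the gas phase, the change from B3LYP-D3(BJ)/def2-SVP to ωB97M-V/def2-TZVP//B3LYP-D3(BJ)/def2-SVP raises the barrier, counted from the reactant at its lowest located minimum, by 4.4 kcal/mol.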